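In `C(N(c1c(-c2ccccc2)c(OCc2ccccc2)cc(C(=O)O)[c:2]1)C(C)=O)[CH:7]=[CH2:3]>>c1c(OCc2ccccc2)c(-c2ccccc2)c2[c:2](c1C(O)=O)[C@@H:7]([CH2:3])CN2C(=O)C`, the bond to be made is C7-C2, none has to break, and C3-C7 falls to a single bond. In the reactant, C2 is the radical carbon of the arene. Its ring neighbours are the carbon that bears the nitrogen and the carbon that bears the carboxylic acid group. The nitrogen also carries an acetyl group and the allyl group, whose chain runs through a methylene carbon to C7 and on to the terminal C3. A phenyl group and a benzyloxy group occupy two further ring positions. In the product, C7 is a ring member, and C3 is a methylene carbon with the unpaired electron, attached to the ring at C7. The step is a closure of a five-membered ring by an aryl radical onto an allyl group. How close do C2 and C7 stand at the saddle point, and how far has C3-C7 stretched from its length in the reactant? The drawn double bond has C3-C7 measuring 1.32 Å in the path's first minimum. The forming bond appears with C7-C2 at 2.29 Å in the transition state, beside C3-C7 of length 1.35 Å at the saddle point. The closed ring has a C7-C2 length of 1.53 Å at the product end, and the methylene arm has C3-C7 of length 1.48 Å at the product end of the path. How high is the climb to the transition state, and where does the step come to rest in energy? Energies and geometries rest on OrbMol v2, a neural network potential. For the energies, the measure is gas-phase electronic energy, from the minimum on the reactant side. The computation shows a 2.0 kcal/mol barrier. Closing the ring carries a -32.8 kcal/mol reaction energy, between the two end minima. One starting conformer stands behind the barrier. The potential was built to copy ωB97M-V with def2-TZVPD.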